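Which molecules stand on the two sides of the step `CC(=O)[C:5]1=[CH:1][C@@H:8]2[C:11](=O)[O:2][C@H:4]1[C:6](Cl)=[CH:7]2>>O=[C:11]=[O:2].CC(=O)[c:5]1[cH:4][c:6](Cl)[cH:7][cH:8][cH:1]1`, and which bonds change between which atoms? In the reactant `CC(=O)[C:5]1=[CH:1][C@H:8]2[CH:7]=[C:6](Cl)[C@@H:4]1[O:2][C:11]2=O`, C4 carries a hydrogen and the lactone oxygen O2, with the acetyl group on its neighbour C5 and the chlorine on its neighbour C6, while C8 carries a hydrogen and the lactone carbonyl carbon C11. The step drawn here, read from left to right, is a retro-Diels-Alder loss of carbon dioxide from the bicyclic adduct of a 2-pyrone and an alkyne. C4 and C8 are the bridgeheads of the reactant, linked by three bridges: C5 and C1 with their double bond, C6 and C7 with theirs, and the lactone unit of O2 and C11, where C11 also bears the carbonyl oxygen. C1 and C7 each carry a hydrogen. On the product side stand carbon dioxide `O=[C:11]=[O:2]`, which holds C11, O2 and that carbonyl oxygen, and meta-chloroacetophenone `CC(=O)[c:5]1[cH:1][cH:8][cH:7][c:6](Cl)[cH:4]1`, whose benzene ring is built from C4, C5, C1, C8, C7 and C6. The bonds C8-C11 and C4-O2 break, and the drawing shows no bond between a new pair of atoms. The bond O2-C11 rises to a double bond. The ring bonds C8-C7, C8-C1, C6-C4 and C4-C5 gain double-bond character, and C7-C6 and C1-C5, drawn double in the reactant, become bonds of the benzene ring. Each reaction energy is taken between the separate, relaxed molecules of the two sides; the geometries come from B3LYP-D3(BJ)/def2-SVP and stay the same at both levels; electronic energies in the gas phase are used throughout. At M06-2X/def2-TZVP this step's reaction energy is -46.8 kcal/mol; at ωB97M-V/def2-TZVP it is -44.3 kcal/mol: the reaction energy shifts by +2.5 kcal/mol. For this class (367 counted steps), the median shift is +2.7 kcal/mol and eight of ten fall between +2.4 kcal/mol and +3.2 kcal/mol; this step, one of those counted, lies inside that span. For a further step of this class, the reaction energy at ωB97M-V/def2-TZVP is estimated as the one at M06-2X/def2-TZVP plus 2.7 kcal/mol, with a margin of 0.5 kcal/mol, that span's farthest reach from its median; the margin tells how well the one level can stand in for the other in this class, not how accurate either is. On this step: -46.8 kcal/mol plus 2.7 kcal/mol gives -44.1 kcal/mol; the calculation at ωB97M-V/def2-TZVP has -44.3 kcal/mol; 0.2 kcal/mol apart, inside the margin.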